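`C[Si:6](C)(C)[C:3](c1ccco1)=[O:8]`

Look for the two bonds that have to be made and broken, Si6-O8 and Si6-C3, in `C[Si:6](C)(C)[C:3](c1ccco1)=[O:8]>>C[Si:6](C)(C)[O:8][C:3]c1ccco1`. The step drawn here, read from left to right, is a 1,2-shift of silicon from carbon to oxygen in an acylsilane. What do you have on the left? You have one neutral molecule, the acylsilane. Its carbonyl carbon C3 has a double bond to O8 and a single bond to Si6, and its remaining bond goes to a furan, a five-membered ring with one oxygen, at the ring carbon next to that ring oxygen. Si6 bears three methyl groups. What do you have on the right? Again you have one neutral molecule, made of the same atoms: a siloxycarbene. Which bond is new there? Si6-O8 is the new bond, and it joins the silicon to the former carbonyl oxygen. Which bond is gone? Si6-C3 is lost. What happens between C3 and O8? C3-O8 drops to a single bond. That makes O8 a two-coordinate oxygen bridging Si6 and C3. And how is C3 drawn on the right? You count two bonds at C3, one to O8 and one to the ring, and you find no hydrogen on it: C3 is the divalent carbon of the carbene. The class is one in which one molecule becomes another; geometries, harmonic frequencies and energies are all computed at B3LYP-D3(BJ)/def2-SVP in the gas phase; the two reaction energies told here are taken between the reactant and the product, each at its lowest located minimum, as the product side's energy less the reactant side's; free energies are for ideal gases at 298.15 K, each species at 1 atm. This step's reaction energy: 27.2 kcal/mol in electronic energy, 26.5 kcal/mol in free energy; the correction is -0.7 kcal/mol. -0.1 kcal/mol is the entropy term by itself: with the count of molecules unchanged, translation carries over and rotation nearly so; the remaining -0.6 kcal/mol of the correction comes from zero-point energy and thermal enthalpy. Over all 14,077 computed steps in which one molecule becomes another, whatever their class, none larger than 26 non-hydrogen atoms, the corrections have their median at 0.0 kcal/mol; -1.7 kcal/mol to +2.8 kcal/mol holds four in five; for a step whose class is not counted, that gives: the electronic reaction energy as it stands, margin 2.8 kcal/mol. Counting this class alone, 105 steps give a median correction of -0.8 kcal/mol, four in five between -1.5 kcal/mol and -0.1 kcal/mol; this step lies inside that range. For a further step of the class: take 0.8 kcal/mol off its electronic reaction energy to obtain the one in free energy; margin 0.7 kcal/mol, that range's farthest reach from its median; a margin here is on the correction alone, not on the reaction energy's own accuracy. Here the rule by the count of molecules leaves 27.2 kcal/mol as it stands, and the calculation gives 26.5 kcal/mol: a gap of 0.7 kcal/mol, inside that rule's margin of 2.8 kcal/mol. The class's rule, worked likewise: 27.2 kcal/mol less 0.8 kcal/mol gives 26.4 kcal/mol, 0.1 kcal/mol from the computed 26.5 kcal/mol, inside the class's margin of 0.7 kcal/mol; here the class's rule comes nearer.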